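`O=[N+]([O-])c1ccc([C:7]#[N+:5][CH2-:9])cc1.c1coc([C:6]#[CH:8])n1`

Start with what hangs on the reacting atoms. In the first molecule, C7 carries a para-nitrophenyl ring and is triple-bonded to N5, and N5 is bonded to C9, a methylene end with two hydrogens. In its partner, C6 carries an oxazole ring, joined through the ring carbon between the oxygen and the nitrogen, and C8 is a terminal carbon with one hydrogen. Drawn out: `O=[N+]([O-])c1ccc([C:7]#[N+:5][CH2-:9])cc1.c1coc([C:6]#[CH:8])n1>>O=[N+]([O-])c1ccc([C:7]2=[N:5][CH2:9][C:6](c3ncco3)=[CH:8]2)cc1`. As drawn, from left to right, this step is a 1,3-dipolar cycloaddition of a nitrile ylide to an alkyne. The ylide, `[CH2-:9][N+:5]#[C:7]c1ccc([N+](=O)[O-])cc1`, is neutral overall and is drawn with two formal charges beyond those of the nitro group: plus on N5, minus on C9. The alkyne, `[CH:8]#[C:6]c1ncco1`, has no formal charge anywhere. The product, `O=[N+]([O-])c1ccc([C:7]2=[N:5][CH2:9][C:6](c3ncco3)=[CH:8]2)cc1`, is one molecule with a five-membered ring made of C7, N5, C9, C6 and C8: one nitrogen and four carbons. No formal charge stands on N5 or C9 there. Two bonds are new: C7-C8 forms between the aryl-bearing carbon and the hydrogen-bearing alkyne carbon, and C9-C6 forms between the methylene carbon and the oxazole-bearing alkyne carbon. C7-N5, drawn triple in the ylide, is drawn double in the product. C8-C6, drawn triple in the alkyne, is drawn double in the ring. No pair of bonded atoms comes apart. C9 is the one ring atom outside both double bonds, and the new C7-C8 bond links those two double bonds. The energies are electronic, in the gas phase; the geometries come from B3LYP-D3(BJ)/def2-SVP and stay the same at both levels; a reaction energy is the difference between the separate, relaxed molecules of the two sides. At B3LYP/def2-SVP this step's reaction energy is -93.9 kcal/mol; at B3LYP-D3(BJ)/def2-SVP it is -100.7 kcal/mol: a shift of -6.8 kcal/mol. Among the 296 steps counted for this class, the median shift is -7.3 kcal/mol, with eight of ten between -9.4 kcal/mol and -5.8 kcal/mol; this step, one of those counted, lies inside that span. For a further step in this class, the estimate of the reaction energy at B3LYP-D3(BJ)/def2-SVP is the value at B3LYP/def2-SVP less 7.3 kcal/mol; the margin is 2.1 kcal/mol, that span's farthest reach from its median; the margin tells how well the one level can stand in for the other in this class, not how accurate either is. Worked on this step, -93.9 kcal/mol less 7.3 kcal/mol makes -101.2 kcal/mol, against -100.7 kcal/mol at B3LYP-D3(BJ)/def2-SVP, a gap of 0.5 kcal/mol, inside the margin.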